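What did the forecaster have to work with? Only the two drawn structures, `[n:5]1[n:9][cH:3][n:8]([CH3:1])[cH:6]1` and `[N:5]1=[N:9][C@H:3]([CH3:1])[N:8]=[CH:6]1`, and the bonds that change between them. No length, no bond order and no energy of the calculation was in view.

What do the drawings themselves say? In the reactant the methyl carbon C1 is bonded to the ring nitrogen N8, whose ring neighbours are the carbons C3 and C6. In the product C1 is bonded to C3. Between the two drawings C1-N8 breaks and C1-C3 forms. C1, N8 and C3 make a ring of three atoms at the saddle point.

What height did the forecaster reason toward? The forecaster reasoned that a saturated methyl group with no charge to push it would be a poor migrating group. It reasoned that the ring would give up its delocalised bonding when C3 takes a fourth substituent. The forecaster thought that the electrons returning to N8 would be of small use until the new double bond to C6 had formed. The forecaster concluded that the climb should cost a large share of the strength of the bond being broken.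

What look of the transition state did it reason toward? The forecaster judged that the product would lie well above the reactant, so the transition state should be late. The forecaster pictured a methyl group bridging N8 and C3, and it expected the new bond to be fairly developed while the old one would be stretched well past its normal length.

Whose numbers come next?

Bond orders (Wiberg, IAO basis) and IAO charges are ours, at B3LYP-D3(BJ)/def2-SVP on the geometries of the data set of Grambow, Pattanaik and Green, as is any energy named at that level. The saddle point and the energies at ωB97X-D3/def2-TZVP are that set's own: enthalpies in the gas phase, each side as the set optimised it. The set checked that the motion of the imaginary mode fits the bonds that change, and it reports no path followed down from the saddle point.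

What does the three-membered ring look like at the saddle point? The calculation gives C1-C3 at 1.90 Å and C1-N8 at 1.90 Å at the transition state. For reference there are C1-N8 measuring 1.45 Å in the reactant and C1-C3 measuring 1.52 Å in the product. The vibration that marks the saddle point shows a single imaginary frequency of 787i cm-1.

How much bonding does the methyl carbon keep to each side? The bond orders show C1-C3 with a bond order of 0.46 at the transition state and C1-N8 with a bond order of 0.44. Put as shares: C1-C3 stands at 46% of its change in bond order, and C1-N8 stands at 56% of its change in bond order. For the pair as a whole, on average the two forming and breaking bonds stand at 51% of their change in bond order.

What of the ring bonds around them? The calculation gives N8-C6 with a bond order of 1.36, N9-C3 with a bond order of 1.39 and N5-N9 with a bond order of 1.40. It also gives C6-N5 with a bond order of 1.48.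

Where does the charge sit on the nitrogen that the methyl group leaves? The calculation gives N8 with a charge of -0.09 e in the reactant and then N8 with a charge of -0.26 e at the transition state.

How high is the step? The calculation gives a barrier of 65.4 kcal/mol above the reactant. Between the two sides it gives a reaction energy of 16.8 kcal/mol. For the back reaction there is a reverse barrier above the product that comes to 48.6 kcal/mol.

What became of each item? On the height: the blind forecast of 68.0 kcal/mol for the barrier came out 2.6 kcal/mol too high. On the forming bond: the blind forecast of 2.05 Å for C1-C3 at the transition state came out 0.15 Å too long, which counts as a hit. On the breaking bond: the forecast of 1.95 Å for C1-N8 came out 0.05 Å too long, which counts as a hit. On the position of the saddle point: the blind forecast that the transition state would be late does not hold: the transition state is central.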